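Start with what hangs on the reacting atoms in `C[N+:4](=[CH2:6])[N-:7]C(=O)C(F)(F)F.CS(=O)(=O)[C:5](C)=[CH2:9]>>CS(=O)(=O)[C@@:5]1(C)[CH2:6][N:4](C)[N:7](C(=O)C(F)(F)F)[CH2:9]1`. N4 carries a methyl group and a double bond to the methylene carbon C6, and its neighbour N7 carries the trifluoroacetyl group. In the other molecule, C5 carries a methylsulfonyl group and a methyl group, and its double-bond partner C9 is a bare methylene end.

The step drawn here, read from left to right, is a 1,3-dipolar cycloaddition of an azomethine imine to an alkene.

Reading across to the product, C6-C5 forms and N7-C9 forms, so a ring closes through C5, C6, N4, N7 and C9. C6-N4 drops to a single bond, and C5-C9 drops to a single bond. The drawn product has a five-membered ring with the methyl and methylsulfonyl groups both on C5. The transition state of this step has the exo shape.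

Anyone deciding whether to try this reaction has plain questions. How high is the barrier to that transition state? Which of the several numbers that can be quoted for one saddle point goes in the notebook? How far apart do those numbers lie? And how much energy comes out once the ring stands?

For everything below, the level is ωB97M-V/def2-TZVP//B3LYP-D3(BJ)/def2-SVP in the gas phase and the energies are given in electronic energy, unless something else is named; a barrier is counted from the separated molecules. The saddle point stays the same from here on, and the bookkeeping changes from one line to the next. The starting entry is a barrier of 7.8 kcal/mol above the separated molecules, in electronic energy at ωB97M-V/def2-TZVP//B3LYP-D3(BJ)/def2-SVP in the gas phase. Next on the list comes a barrier of 9.3 kcal/mol above the separated molecules, in electronic energy with zero-point energy at ωB97M-V/def2-TZVP//B3LYP-D3(BJ)/def2-SVP in the gas phase.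

The enthalpy of activation is the heat that has to go in, at constant pressure, to take the separated molecules to the transition state. The entry for it is a barrier of 8.8 kcal/mol above the separated molecules, in enthalpy at ωB97M-V/def2-TZVP//B3LYP-D3(BJ)/def2-SVP in the gas phase.

Free energy is the next line in the notebook, and the entry there is a barrier of 23.9 kcal/mol above the separated molecules, in free energy (harmonic, 1 atm) at ωB97M-V/def2-TZVP//B3LYP-D3(BJ)/def2-SVP in the gas phase. With the treatment of the low modes changed, the entry is a barrier of 24.1 kcal/mol above the separated molecules, in free energy (low modes after Grimme, 1 atm) at ωB97M-V/def2-TZVP//B3LYP-D3(BJ)/def2-SVP in the gas phase.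

Now the standard state, the last setting on my list. The harmonic treatment on this footing gives a barrier of 22.0 kcal/mol above the separated molecules, in free energy (harmonic, 1 M) at ωB97M-V/def2-TZVP//B3LYP-D3(BJ)/def2-SVP in the gas phase. The low-mode treatment on the same footing gives a barrier of 22.2 kcal/mol above the separated molecules, in free energy (low modes after Grimme, 1 M) at ωB97M-V/def2-TZVP//B3LYP-D3(BJ)/def2-SVP in the gas phase.

What remains is the other end of the path, the finished ring.

The step shows a -29.5 kcal/mol reaction energy between the minima at the two ends of the path, in electronic energy at B3LYP-D3(BJ)/def2-SVP in the gas phase.

The step has a -33.0 kcal/mol reaction energy between the minima at the two ends of the path, in electronic energy at ωB97M-V/def2-TZVP//B3LYP-D3(BJ)/def2-SVP in the gas phase.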